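`FC(F)(F)c1c[cH:6][cH:8][cH:4][c:9]1[O:7][CH2:5][CH:11]=[CH2:3]`

Let us put the bond changes on the board. C4-C3 forms, between a ring carbon next to C9 and the terminal methylene of the allyl group. O7-C5 breaks, which frees the ether oxygen from its methylene carbon. The rest is bookkeeping along the same chain of atoms. C9-O7 rises to a double bond, and so we end with a ketone. C5-C11 rises to a double bond, and C11-C3 drops to a single bond, so the allyl group arrives turned end for end. In the six-membered carbocycle we draw localised double bonds on the product side, and C4 is now a saturated carbon that still bears its hydrogen. The trifluoromethyl group stands on the other neighbour of C9 and takes no part in the bond changes. We start from `[CH2:3]=[CH:11][CH2:5][O:7][c:9]1[cH:4][cH:8][cH:6]cc1C(F)(F)F` and we end at `C=CC[C@@H]1C=CC=C(C(F)(F)F)C1=O`.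

At the saddle point, six of the labelled atoms, C3, C4, C9, O7, C5 and C11, form a ring, and its shape is a boat. The geometries of this saddle point and of the minima on both sides are those of B3LYP-D3(BJ)/def2-SVP; the other levels are single points on them.

What remains open? How high is the climb to this saddle point, and what does a change of level do to that number? Before any energy goes on the board, we fix our convention: unless something else is named, an energy here is an electronic energy at B3LYP-D3(BJ)/def2-SVP in the gas phase, and a barrier is counted from the reactant at its lowest located minimum.

We take the shifts before the barriers themselves. For the other level with the same name of functional, the calculation finds that in electronic energy in the gas phase, the change from B3LYP-D3(BJ)/def2-SVP to B3LYP/6-31G(d)//B3LYP-D3(BJ)/def2-SVP raises the barrier, counted from the reactant at its lowest located minimum, by 1.6 kcal/mol. For the remaining level, in electronic energy in the gas phase, the change from B3LYP-D3(BJ)/def2-SVP to PBE0-D3(BJ)/def2-SVP//B3LYP-D3(BJ)/def2-SVP raises the barrier, counted from the reactant at its lowest located minimum, by 4.0 kcal/mol.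

Now we write the barriers beside one another in that order of levels: with the saddle point and the minima on both sides kept as optimised at B3LYP-D3(BJ)/def2-SVP, the barrier in electronic energy above the reactant at its lowest located minimum in the gas phase comes to 36.6 kcal/mol at B3LYP-D3(BJ)/def2-SVP, 38.2 kcal/mol at B3LYP/6-31G(d) and 40.6 kcal/mol at PBE0-D3(BJ)/def2-SVP.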